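Which bonds have to be made and broken in `C[C:5](/[CH:9]=[C:8](/c1ccc(F)cc1)[CH:2]=[CH2:1])=[C:4]=O>>C[C:5]1=[CH:9][C:8](c2ccc(F)cc2)=[CH:2][CH2:1][C:4]1=O`, and what stands on each side of this step?

The step drawn here, read from left to right, is a six-electron ring closure of a dienylketene to a cyclohexa-2,4-dienone.

The one bond to be made is C4-C1, and no pair of bonded atoms is parted as drawn. C4-C5 drops to a single bond, C9-C8 drops to a single bond, and C2-C1 drops to a single bond. C5-C9 rises to a double bond, and C8-C2 rises to a double bond.

The reactant is an open chain of six carbon atoms with a methyl group and an aryl group as branches. Its ketene end is C4, doubly bonded to oxygen and to C5. C5 carries the methyl group and is joined to C9. C9 bears one hydrogen and is doubly bonded to C8, which carries a para-fluorophenyl group and is joined to C2. C2 bears one hydrogen and is doubly bonded to C1, the methylene end of the chain.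

The product is an isomer of the reactant: a six-membered ring of carbon atoms that contains a ketone group. C4 is the ketone carbon, and its carbon neighbours in the ring are C1 and C5. C1 is a ring methylene carbon between C2 and C4. The ring carries the methyl group at C5, next to the ketone carbon, and the para-fluorophenyl group at C8.

Both levels are run on one set of geometries, from B3LYP-D3(BJ)/def2-SVP; all energies are electronic energies in the gas phase; each reaction energy is taken between the minima at the two ends of the path.

For this step the calculation gives a reaction energy of -31.6 kcal/mol at M06-2X/def2-TZVP and of -33.6 kcal/mol at ωB97M-V/def2-TZVP; that is a shift of -2.0 kcal/mol.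

Over 67 counted steps of this class, the median shift is -2.0 kcal/mol and eight of ten fall between -2.4 kcal/mol and -1.8 kcal/mol; among those counted, this step lies inside that span.

For a further step in this class, take 2.0 kcal/mol off its reaction energy at M06-2X/def2-TZVP to estimate the one at ωB97M-V/def2-TZVP; the margin is 0.4 kcal/mol (how far the span above reaches from its median); the margin tells how well the one level can stand in for the other in this class, not how accurate either is.

Worked on this step, -31.6 kcal/mol less 2.0 kcal/mol makes -33.6 kcal/mol: the value at ωB97M-V/def2-TZVP, to the tenth.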